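`CCOC(=O)[C:6]1=[CH:5][C:9](=O)[CH2:1]1`

Start with the bonds, everyone. You have one bond to break, C9-C1, and the drawing marks no bond as forming between atoms that were apart. Read the step atom by atom: `CCOC(=O)[C:6]1=[CH:5][C:9](=O)[CH2:1]1>>CCOC(=O)[C:6]([CH:5]=[C:9]=O)=[CH2:1]`.

On the left you have a four-membered ring, with a ketone in it and an ester group on it. Take your pencil and go round the ring with me. C9 carries the ketone oxygen. C5 carries a hydrogen and is doubly bonded to C6. C6 carries the ethyl ester group. C1 is the methylene of the ring, bonded to both C6 and C9.

Now the right-hand side. The ring is gone. The chain reads C1, C6, C5, C9, then the oxygen. C1 stands as a methylene end on C6, and C9 sits at the tip of that chain, doubly bonded to its oxygen and to C5. The ethyl ester group is drawn the same on both sides, on C6. Read the drawing across: C9-C5 rises to a double bond, C6-C1 rises to a double bond, and C5-C6 drops to a single bond.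

The step drawn here, read from left to right, is an electrocyclic ring opening of a cyclobutenone to a vinylketene.

Now you need the footing for the energies and for anything we say about bonds. The setting, unless another is named: electronic energy, B3LYP-D3(BJ)/def2-SVP, the gas phase, with a barrier measured from the minimum at the reactant end of the path. Throughout, bond orders are Wiberg bond orders in the IAO basis. The path has a single stage.

How high is the barrier to breaking C9-C1? The step faces a barrier that comes to 25.0 kcal/mol in electronic energy above the minimum at the reactant end of the path at B3LYP-D3(BJ)/def2-SVP in the gas phase. Beside it stands a barrier that comes to 28.0 kcal/mol in electronic energy above the minimum at the reactant end of the path at ωB97M-V/def2-TZVP//B3LYP-D3(BJ)/def2-SVP in the gas phase.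

Now walk the path from the reactant end, with your eye on C9-C1. 6% into the stretch of the path in which the bonds change, the electronic energy at B3LYP-D3(BJ)/def2-SVP in the gas phase stands at 8.6 kcal/mol above the minimum at the reactant end of the path; C9-C1 is 1.69 Å long (bond order 0.86).

Where does the transition state lie on the way to losing C9-C1? 54% of the stretch of the path in which the bonds change lies before the transition state.

How far has C9-C1 come at that transition state? Early or late is judged here by the bond order: the breaking bond has come 54% of its way at the transition state (early under 40%, late over 60%), which makes it central; the place on the way, in per cent of the stretch, is a second measure.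

Stay with C9 and C1 and read the bond between them once more. 54% into the stretch of the path in which the bonds change, the electronic energy at B3LYP-D3(BJ)/def2-SVP in the gas phase stands at 25.0 kcal/mol above the minimum at the reactant end of the path; C9-C1 is 2.09 Å long (bond order 0.46).

The point at 54% of that stretch is not the path's end: its energy stands 30.9 kcal/mol above the minimum at the product end of the path. The step carries a -5.9 kcal/mol reaction energy in electronic energy between the minima at the two ends of the path at B3LYP-D3(BJ)/def2-SVP in the gas phase.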